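How high is the barrier of this addition, and how far does that number differ from one level of theory to another?

Let us start with the drawing: `C1COC([C:6]#[N+:7][S-:5])O1.C[C:1](CC(F)(F)F)=[O:9]>>C[C@:1]1(CC(F)(F)F)[C:6](C2OCCO2)=[N:7][S:5][O:9]1`. On the left, C6 is the carbon of the nitrile sulfide unit. It is joined by a triple bond to N7, which bears the positive formal charge and is bonded to S5, which bears the negative one. C6 also carries a five-membered ring with two oxygens, attached at the ring carbon between those oxygens. In the ketone, C1 is doubly bonded to O9 and carries a methyl group and a methylene group, and that methylene group bears the trifluoromethyl group. Two bonds form, C6-C1 and S5-O9, and C1, C6, N7, S5 and O9 close a five-membered ring. C1-O9 drops to a single bond, and C6-N7, drawn triple on the left, is drawn double on the right.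

As drawn, from left to right, this step is a 1,3-dipolar cycloaddition of a nitrile sulfide to a carbonyl group. This way round is one of two ways in which these two partners could add; calculation alone does not settle which way such partners take in an experiment.

How high does the saddle point stand above the separated molecules? What is the energy of the whole step? And how far do those two numbers differ from level to level?

The saddle point and the minima on both sides were optimised at B3LYP-D3(BJ)/def2-SVP in the gas phase, and every other level here is a single point on those geometries. Unless something else is named, an energy here is an electronic energy at B3LYP-D3(BJ)/def2-SVP in the gas phase and a barrier is counted from the separated molecules. The calculation finds an 11.1 kcal/mol barrier in electronic energy above the separated molecules at B3LYP-D3(BJ)/def2-SVP in the gas phase. For the whole step it has a -18.5 kcal/mol reaction energy in electronic energy between the separate, relaxed molecules of the two sides at B3LYP-D3(BJ)/def2-SVP in the gas phase.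

Now take the basis set alone, and change it while the rest of the level's name stays. Single points on the same structures give a 12.0 kcal/mol barrier in electronic energy above the separated molecules at B3LYP-D3(BJ)/6-31G(d)//B3LYP-D3(BJ)/def2-SVP in the gas phase. The whole step comes out with a -19.0 kcal/mol reaction energy in electronic energy between the separate, relaxed molecules of the two sides at B3LYP-D3(BJ)/6-31G(d)//B3LYP-D3(BJ)/def2-SVP in the gas phase. Set against the geometry's own level, from B3LYP-D3(BJ)/def2-SVP to B3LYP-D3(BJ)/6-31G(d)//B3LYP-D3(BJ)/def2-SVP the barrier, counted from the separated molecules, moves by 0.9 kcal/mol: the two values count as about the same; both barriers are in electronic energy in the gas phase.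

Stay with that basis set for two further levels. The first of them yields a 22.5 kcal/mol barrier in electronic energy above the separated molecules at B3LYP/6-31G(d)//B3LYP-D3(BJ)/def2-SVP in the gas phase. Its figure for the whole step is a -8.1 kcal/mol reaction energy in electronic energy between the separate, relaxed molecules of the two sides at B3LYP/6-31G(d)//B3LYP-D3(BJ)/def2-SVP in the gas phase. From B3LYP-D3(BJ)/def2-SVP to B3LYP/6-31G(d)//B3LYP-D3(BJ)/def2-SVP the barrier, counted from the separated molecules, rises by 11.4 kcal/mol; both barriers are in electronic energy in the gas phase.

The second yields a 16.2 kcal/mol barrier in electronic energy above the separated molecules at M06-2X/6-31G(d)//B3LYP-D3(BJ)/def2-SVP in the gas phase. Beside it stands a -24.3 kcal/mol reaction energy in electronic energy between the separate, relaxed molecules of the two sides at M06-2X/6-31G(d)//B3LYP-D3(BJ)/def2-SVP in the gas phase. From B3LYP-D3(BJ)/def2-SVP to M06-2X/6-31G(d)//B3LYP-D3(BJ)/def2-SVP the barrier, counted from the separated molecules, rises by 5.1 kcal/mol; both barriers are in electronic energy in the gas phase.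

One level remains, and it uses the basis set of the geometry's own level. There the calculation arrives at a 15.1 kcal/mol barrier in electronic energy above the separated molecules at ωB97X-D/def2-SVP//B3LYP-D3(BJ)/def2-SVP in the gas phase. The whole step stands at a -22.2 kcal/mol reaction energy in electronic energy between the separate, relaxed molecules of the two sides at ωB97X-D/def2-SVP//B3LYP-D3(BJ)/def2-SVP in the gas phase. From B3LYP-D3(BJ)/def2-SVP to ωB97X-D/def2-SVP//B3LYP-D3(BJ)/def2-SVP the barrier, counted from the separated molecules, rises by 4.0 kcal/mol; both barriers are in electronic energy in the gas phase.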